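In `Clc1ccc([C:4](=[CH2:6])/[CH:3]=[CH:5]\[CH3:2])cc1>>Clc1ccc(/[C:4]([CH3:6])=[CH:3]/[CH:5]=[CH2:2])cc1`, the C6-H2 bond has to be made and the C2-H2 bond has to be broken. The step drawn here, read from left to right, is a [1,5]-sigmatropic hydrogen shift. The reactant `[CH2:6]=[C:4](/[CH:3]=[CH:5]\[CH3:2])c1ccc(Cl)cc1` is an open chain of five carbon atoms, C6, C4, C3, C5 and C2, with a para-chlorophenyl ring on C4. The chain holds two carbon-carbon double bonds, C4-C6 and C5-C3, joined through the single bond C3-C4 into a conjugated diene. C6 is the methylene end of this diene and bears two hydrogen atoms. C3 and C5 bear one hydrogen atom each. C2 is a methyl group on C5, and H2 is one of its three hydrogen atoms. The C5-C3 double bond is drawn with the Z arrangement: C4 and C2 stand cis across it. The five carbon atoms stay connected in the same order, and H2 is the one atom that changes its partner. No bond of the aryl ring is among the bonds that change, and neither is the carbon-chlorine bond. C4-C6 drops to a single bond and C5-C3 drops to a single bond, while C3-C4 rises to a double bond and C2-C5 rises to a double bond. The product `[CH2:2]=[CH:5]/[CH:3]=[C:4](\[CH3:6])c1ccc(Cl)cc1` is again a conjugated diene, now with the new double bonds C3-C4 and C2-C5: C2 is a methylene end, and C4 bears the para-chlorophenyl ring and a methyl group, C6, that holds H2. Across the new C3-C4 double bond, C6 stands cis to C5 and the aryl ring stands trans to it. Both barriers are electronic energies in the gas phase, counted from the reactant at its lowest located minimum, on geometries from B3LYP-D3(BJ)/def2-SVP. The barrier of this step: 32.4 kcal/mol at B3LYP-D3(BJ)/def2-SVP; 33.9 kcal/mol at B3LYP-D3(BJ)/def2-TZVP; the move, +1.5 kcal/mol. In its class, 502 steps computed alike, the same change comes to +1.4 kcal/mol in the median and to between +0.7 kcal/mol and +1.9 kcal/mol in eight of ten: this step lies inside that span. In eight of ten or more of these steps the class's median, added to the barrier at B3LYP-D3(BJ)/def2-SVP, gave the barrier at B3LYP-D3(BJ)/def2-TZVP to within 0.7 kcal/mol: on a next step of the class computed alike allow for that much. For this step too the sum came within the allowance: 33.8 kcal/mol, 0.1 kcal/mol from its barrier at B3LYP-D3(BJ)/def2-TZVP.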